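The bonds to be made and broken are read from the reaction as drawn: `Brc1ccc([C:5]#[N+:1][S-:6])cc1.CS[CH:4]=[CH2:9]>>CS[C@@H:4]1[C:5](c2ccc(Br)cc2)=[N:1][S:6][CH2:9]1`. The step drawn here, read from left to right, is a 1,3-dipolar cycloaddition of a nitrile sulfide to an alkene. Two bonds are new on the product side, C5-C4 and S6-C9. What is gone is one of the three bonds drawn between C5 and N1 and one of the two drawn between C4 and C9. C5-N1 is a triple bond on the left and a double bond on the right, and C4-C9 drops to a single bond. Two molecules stand on the left. One is the nitrile sulfide, a chain of C5, N1 and S6 with a formal positive charge on N1 and a formal negative charge on S6; a para-bromophenyl group sits on C5. The other is methyl vinyl sulfide, whose alkene carbons are C4 and C9. The methylsulfanyl group sits on C4, and C9 is a methylene end. The new bond at C5 therefore joins two substituted carbons, and the new bond at S6 ends on the methylene carbon. One uncharged molecule stands on the right, a five-membered ring of C4, C5, N1, S6 and C9. In this ring C4 is a stereocentre, drawn with one configuration. Energies, geometries and harmonic frequencies alike come from B3LYP-D3(BJ)/def2-SVP, gas phase; throughout this class two molecules become one; both reaction energies are differences between the separate, relaxed molecules of the two sides, product side less reactant side. In electronic energy the reaction energy is -44.8 kcal/mol, with zero-point energy -41.2 kcal/mol: this step's correction comes to +3.6 kcal/mol. Every vibration keeps some energy even at absolute zero, its zero-point energy; two molecules end as one, so free motion has turned into further vibrations, and the product side holds more zero-point energy. Over 22,029 computed steps of every class in which two molecules become one (up to 28 non-hydrogen atoms), the middle one of the corrections is +4.5 kcal/mol; four in five stay between +3.4 kcal/mol and +5.6 kcal/mol; a step of an unknown class can go by this: add 4.5 kcal/mol to its electronic reaction energy, give or take 1.1 kcal/mol. That count is mostly of cycloadditions, though, and a whole class of any kind can lie outside its margin. Among 792 counted steps of this class the median correction is +3.8 kcal/mol; +3.3 kcal/mol to +4.6 kcal/mol holds four in five; this step's own correction lies inside that range. With the class known, add 3.8 kcal/mol to a further step's electronic reaction energy to get the one with zero-point energy, with a margin of 0.8 kcal/mol, that range's farthest reach from its median; what the margin covers is the correction's spread, not the error of a reaction energy. Here the rule by the count of molecules yields -40.3 kcal/mol and the calculation -41.2 kcal/mol: a gap of 0.9 kcal/mol, inside that rule's margin of 1.1 kcal/mol. The class's rule, worked likewise: -44.8 kcal/mol plus 3.8 kcal/mol gives -41.0 kcal/mol, 0.2 kcal/mol from the computed -41.2 kcal/mol, inside the class's margin of 0.8 kcal/mol; here the class's rule comes nearer.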